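Looking at `C=C[C:2]12O[N:5]1[C:7](N)=[CH:9]2` next to `C=C[c:2]1o[n:5][c:7](N)[cH:9]1`, the forecaster thought at once of a cramped bicycle that should be eager to spring open. The drawing makes the layout plain. C2, N5 and the oxygen make up a three-membered ring. C2, N5, C7 and C9 make up a four-membered ring with a double bond drawn from C7 to C9. The two rings share one edge, C2-N5. C2 carries the vinyl group and C7 carries the amino group. In the product the shared edge is gone, and the oxygen, N5, C7, C9 and C2 lie around one five-membered ring.

The forecaster reasoned that cutting the shared edge would open both small rings in one stroke and hand the five atoms a flat ring with six pi electrons. It reasoned that the pull toward the product should therefore be very strong. The forecaster argued that the vinyl group on C2 could steady whatever positive or radical character might develop there as the bond stretches. The forecaster pictured the amino group on C7 feeding electron density toward N5, which should help N5 carry what the parting bond leaves with it, but that picture is probably mistaken, since in the bicycle the amino group feeds C9 through the double bond. It reasoned further that the oxygen already bridges C2 and N5, so that no new bond would have to be made and few atoms would have to shift. From all this the forecaster concluded that the barrier should be low. The forecaster expected an early transition state, and it expected C2-N5 to be stretched only somewhat beyond an ordinary single bond at that point.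

Now to the computed path. As to its overall form, the path has a single stage, and the saddle point carries a single imaginary frequency of 791i cm-1. At that saddle point the reacting atoms C2 and N5 still form a ring of three with the bridging oxygen, which itself makes and breaks no bond. The bond to look at is the shared edge. The optimised structures have C2-N5 at 1.47 Å at the reactant end of the path and then C2-N5 at 1.85 Å at the transition state. On this distance, the forecast of 1.95 Å for C2-N5 was 0.10 Å too long, which counts as a hit.

A length alone says nothing about where the electrons are, and for that a convention is needed: the charges are IAO charges and the bond orders are of Wiberg's kind, in the IAO basis, at B3LYP-D3(BJ)/def2-SVP. The calculation finds a C2-N5 bond order of 0.43 at the transition state. The neighbouring ring bonds at the same point show a C2-C9 bond order of 1.06, a C7-C9 bond order of 1.47 and a C7-N5 bond order of 1.08. The two atoms of the parting bond can be followed by their charges as well. C2 goes from a charge of 0.32 e on C2 at the reactant end of the path to a charge of 0.40 e on C2 at the transition state. N5 goes from a charge of -0.16 e on N5 at the reactant end of the path to a charge of -0.33 e on N5 at the transition state. Counted as a share of the whole journey, C2-N5 has made 61% of its change in bond order. Where the saddle point lies along the path: the blind forecast that the transition state would be early does not hold: this is a late transition state.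

That leaves the energies, and here too a convention comes before the numbers: barriers are counted from the minimum at the reactant end of the path; unless something else is named they are given in electronic energy, in the gas phase, at ωB97M-V/def2-TZVP//B3LYP-D3(BJ)/def2-SVP. From end to end, the ring opening comes out with a -68.1 kcal/mol reaction energy in electronic energy between the minima at the two ends of the path at ωB97M-V/def2-TZVP//B3LYP-D3(BJ)/def2-SVP in the gas phase. For the climb, two other functionals were tried on the same geometries. One of them yields a 16.4 kcal/mol barrier in electronic energy above the minimum at the reactant end of the path at B3LYP-D3(BJ)/def2-SVP in the gas phase. The other yields a 19.5 kcal/mol barrier in electronic energy above the minimum at the reactant end of the path at M06-2X/def2-TZVP//B3LYP-D3(BJ)/def2-SVP in the gas phase. The reference method returns an 18.6 kcal/mol barrier in electronic energy above the minimum at the reactant end of the path at ωB97M-V/def2-TZVP//B3LYP-D3(BJ)/def2-SVP in the gas phase. The blind forecast of 9.0 kcal/mol for the barrier in electronic energy above the minimum at the reactant end of the path at ωB97M-V/def2-TZVP//B3LYP-D3(BJ)/def2-SVP in the gas phase was 9.6 kcal/mol too low.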